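Which groups sit on or next to the reacting atoms in `COCc1ccc([C:2]#[N+:3][S-:5])cc1.Cl[C:7]#[CH:1]>>COCc1ccc(-[c:2]2[n:3][s:5][cH:1][c:7]2Cl)cc1`? As drawn, from left to right, this step is a 1,3-dipolar cycloaddition of a nitrile sulfide to an alkyne.

In the nitrile sulfide `COCc1ccc([C:2]#[N+:3][S-:5])cc1`, C2 bears a benzene ring, and a methoxymethyl group stands para to C2 on that ring. C2 is triply bonded to N3, which carries the formal positive charge. N3 is joined to the terminal S5, which carries the formal negative charge. S5 bears no further group. In the alkyne `Cl[C:7]#[CH:1]`, C7 bears a chlorine atom, C1 bears a hydrogen atom, and a triple bond joins the two carbons.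

Which atoms become bonded? The two ends of the chain C2, N3, S5 each take one carbon of the alkyne. C2-C7 forms between the carbon that bears the benzene ring and the carbon that bears chlorine. S5-C1 forms between the sulfur and the carbon that bears hydrogen. Two bonds form, and none breaks.

What becomes of the two triple bonds? C2-N3 drops to a double bond, and C7-C1 drops to a double bond. No bond of the benzene ring or of the methoxymethyl group changes.

What is new in the product? The molecule `COCc1ccc(-[c:2]2[n:3][s:5][cH:1][c:7]2Cl)cc1` holds a new five-membered ring of one nitrogen, one sulfur and three carbons, and it carries no formal charges. C2 now bears the benzene ring as a ring substituent, C7 bears chlorine, and C1 bears hydrogen, while S5 is bonded to N3 and C1.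

On geometries from B3LYP-D3(BJ)/def2-SVP throughout: electronic energies in the gas phase, with barriers from the separated molecules. -7.8 kcal/mol: by so much this step's barrier moves from B3LYP/def2-SVP, 16.3 kcal/mol, to B3LYP-D3(BJ)/def2-SVP, 8.5 kcal/mol. The 322 steps of its class computed alike show -8.1 kcal/mol in the median for that change, eight of ten between -10.0 kcal/mol and -6.3 kcal/mol: this step lies inside that span. The barrier at B3LYP/def2-SVP with the class's median added came within 1.9 kcal/mol of the barrier at B3LYP-D3(BJ)/def2-SVP in eight of ten or more of these steps: allow for as much on a next step of the class. This step's own sum, 8.2 kcal/mol, misses its barrier at B3LYP-D3(BJ)/def2-SVP by 0.3 kcal/mol: within the allowance; taken as it is, the barrier at B3LYP/def2-SVP misses that at B3LYP-D3(BJ)/def2-SVP by 7.8 kcal/mol; this step is itself among the 322 steps counted.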